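I begin with the ring of atoms in which the bonds change. I write the step out: `Cl[C:3]#[N+:9][N-:5]c1ccccc1.COC(=O)O[CH:6]=[CH2:7]>>COC(=O)O[C@H:6]1[C:3](Cl)=[N:9][N:5](c2ccccc2)[CH2:7]1`. Five atoms make that ring: C3, N9, N5, C7 and C6. C3 carries the chlorine, N5 carries the phenyl ring, and C6 carries the oxygen of the carbonate group. The step drawn here, read from left to right, is a 1,3-dipolar cycloaddition of a nitrile imine to an alkene. Two bonds form, C3-C6 and N5-C7. C6-C7 drops to a single bond. C3-N9 is drawn triple on the left and double on the right.

That settles the atoms. Now the energy. How high is the barrier? Which kind of energy do I quote? From which zero do I count? I commit to one convention before I touch a number: here the level is ωB97M-V/def2-TZVP//B3LYP-D3(BJ)/def2-SVP in the gas phase, energies are told in electronic energy and a barrier is measured from the separated molecules, save where something else is named. The saddle point has a barrier of 6.1 kcal/mol at ωB97M-V/def2-TZVP//B3LYP-D3(BJ)/def2-SVP in the gas phase, in electronic energy, above the separated molecules. That is my reference value.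

I go through the kinds of energy in turn. Zero-point energy is the vibrational energy a molecule keeps even in its lowest vibrational state. With that term included, the same saddle point has a barrier of 6.8 kcal/mol at ωB97M-V/def2-TZVP//B3LYP-D3(BJ)/def2-SVP in the gas phase, in electronic energy with zero-point energy, above the separated molecules. Next, the calculation finds a barrier of 6.4 kcal/mol at ωB97M-V/def2-TZVP//B3LYP-D3(BJ)/def2-SVP in the gas phase, in enthalpy, above the separated molecules. Then I move to free energy. The saddle point now carries a barrier of 19.8 kcal/mol at ωB97M-V/def2-TZVP//B3LYP-D3(BJ)/def2-SVP in the gas phase, in free energy (harmonic, 1 atm), above the separated molecules. I keep free energy and change the treatment of the low modes. That gives a barrier of 21.1 kcal/mol at ωB97M-V/def2-TZVP//B3LYP-D3(BJ)/def2-SVP in the gas phase, in free energy (low modes after Grimme, 1 atm), above the separated molecules. The standard state is the last thing I change. The harmonic treatment then has a barrier of 17.9 kcal/mol at ωB97M-V/def2-TZVP//B3LYP-D3(BJ)/def2-SVP in the gas phase, in free energy (harmonic, 1 M), above the separated molecules. The treatment of the low modes has a barrier of 19.2 kcal/mol at ωB97M-V/def2-TZVP//B3LYP-D3(BJ)/def2-SVP in the gas phase, in free energy (low modes after Grimme, 1 M), above the separated molecules.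

So far every count began at the separated molecules. What about the other start? The two partners also form a complex, a minimum at the reactant end of the path. I move my zero there. The saddle point has a barrier of 9.1 kcal/mol at ωB97M-V/def2-TZVP//B3LYP-D3(BJ)/def2-SVP in the gas phase, in electronic energy, above the complex of the two partners. In free energy the same saddle point has a barrier of 11.7 kcal/mol at ωB97M-V/def2-TZVP//B3LYP-D3(BJ)/def2-SVP in the gas phase, in free energy (harmonic, 1 atm), above the complex of the two partners. How far apart do the two zeros lie? Counted from the complex of the two partners the barrier in electronic energy at B3LYP-D3(BJ)/def2-SVP in the gas phase is 6.1 kcal/mol higher than counted from the separated molecules. One caution: in a basis of this size each partner borrows the other's basis functions once the two are close, which lowers the complex and the transition state by a few kcal/mol against the separated molecules (basis-set superposition).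

I turn to the other end of the path. Where does the step lead? It leads to `COC(=O)O[C@@H]1CN(c2ccccc2)N=C1Cl`. The step has a reaction energy of -61.9 kcal/mol at B3LYP-D3(BJ)/def2-SVP in the gas phase, in electronic energy, between the minima at the two ends of the path. It has a reaction energy of -69.9 kcal/mol at ωB97M-V/def2-TZVP//B3LYP-D3(BJ)/def2-SVP in the gas phase, in electronic energy, between the minima at the two ends of the path.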